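`CO[C:9]1=[C:5](C(=O)N(C)C)[C@@H:1]2CC[C@H:4]1[C:7]2=[O:6]`

C1-C7 and C4-C7 are the two bonds that have to break, and no bond between atoms unjoined in the reactant has to be made, as the drawn reaction has it: `CO[C:9]1=[C:5](C(=O)N(C)C)[C@@H:1]2CC[C@H:4]1[C:7]2=[O:6]>>CO[C:9]1=[CH:4]CC[CH:1]=[C:5]1C(=O)N(C)C.[C-:7]#[O+:6]`. As drawn, from left to right, this step is a cheletropic loss of carbon monoxide from a cyclic ketone to a diene.

Which molecule carries these two bonds? The reactant `CO[C:9]1=[C:5](C(=O)N(C)C)[C@@H:1]2CC[C@H:4]1[C:7]2=[O:6]` is a bicyclic ketone. Its six-membered ring runs through C1, C5, C9, C4 and two methylene carbons, and C7, the carbonyl carbon, is a one-atom bridge between C1 and C4.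

What sits at the ring carbons that take part? C1 and C4 each carry one hydrogen atom. C5 bears the dimethylamide group, C9 bears the methoxy group, and C5-C9 is the one carbon-carbon double bond of the reactant.

What becomes of the bonds around the ring? C1-C5 rises to a double bond, C9-C4 rises to a double bond, and C5-C9 drops to a single bond, all in the same step.

What comes out at the end? One product is `COC1=CCCC=C1C(=O)N(C)C`, a six-membered ring with two conjugated double bonds. The other is `[C-:7]#[O+:6]`, carbon monoxide: C7 and O6, drawn with a double bond in the ketone, are drawn here with a triple bond, a formal negative charge on C7 and a formal positive charge on O6.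

Every structure stays as optimised in the gas phase; a solvent model changes the energy alone; barriers are heights above the reactant at its lowest located minimum; the level is B3LYP-D3(BJ)/def2-SVP throughout, and the kind of energy is electronic. In the gas phase this step's barrier is 34.3 kcal/mol; in a conductor-like polarizable continuum model of toluene it is 35.3 kcal/mol, a shift of +1.0 kcal/mol with the change of medium. Among the steps counted for the class, 453 in all, the shifts centre on a median of +1.1 kcal/mol, with eight of ten inside +0.6 kcal/mol to +1.4 kcal/mol; this step is one of the counted; it lies within that span. Turning to a further step of this class, the class's rule gives that step's barrier in the conductor-like model of toluene as the one in the gas phase plus 1.1 kcal/mol; the margin on that is 0.5 kcal/mol, the farthest that the span runs from its median; no error of a continuum model is in that margin, only the spread of the shift. For the step at hand, 34.3 kcal/mol plus 1.1 kcal/mol gives 35.4 kcal/mol; the calculation in the conductor-like model of toluene gives 35.3 kcal/mol; the gap, 0.1 kcal/mol, lies inside the margin; with nothing added the gap would be 1.0 kcal/mol.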